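`CC(=O)[C:2]1(C)[N:7]=[CH:5][C:6]1(C)N`

The bonds of this step change in a ring of four reacting atoms at the saddle point, C2, N7, C5 and C6, on the way through `CC(=O)[C:2]1(C)[N:7]=[CH:5][C:6]1(C)N>>CC(=O)/[C:2](C)=[N:7]\[CH:5]=[C:6](\C)N`.

As drawn, the reactant holds a four-membered ring closed by C2, N7, C5 and C6. C2 carries an acetyl group and a methyl group, C6 carries a methyl group and an amino group, and C5 carries one hydrogen. Reading the two sides against each other, C2-C6 breaks and the ring opens to a chain. C6-C5 rises to a double bond, C5-N7 drops to a single bond, and C2-N7 rises to a double bond.

The structures of the saddle point and of the minima on both sides were optimised at B3LYP-D3(BJ)/def2-SVP in the gas phase. Two further levels, B3LYP/def2-SVP and ωB97M-V/def2-TZVP, enter as single points on those same structures. This discussion concerns one saddle point and these three levels, and it offers no ranking of them. What happens to the barrier on going from the level of the geometry to each of the others? How high is the barrier at each level? And what energy separates the open chain from the ring at each of them?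

Barriers are counted from the minimum at the reactant end of the path; unless something else is named they are given in electronic energy, in the gas phase, at B3LYP-D3(BJ)/def2-SVP.

The shifts come first. For the first of the two further levels, in electronic energy in the gas phase, the change from B3LYP-D3(BJ)/def2-SVP to B3LYP/def2-SVP//B3LYP-D3(BJ)/def2-SVP moves the barrier, counted from the minimum at the reactant end of the path, by 0.9 kcal/mol, which counts as about the same. For the second, in electronic energy in the gas phase, the change from B3LYP-D3(BJ)/def2-SVP to ωB97M-V/def2-TZVP//B3LYP-D3(BJ)/def2-SVP raises the barrier, counted from the minimum at the reactant end of the path, by 8.1 kcal/mol.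

Turning to the barriers themselves, keeping the structures of the saddle point and of the minima on both sides as B3LYP-D3(BJ)/def2-SVP gave them, the barrier in electronic energy above the minimum at the reactant end of the path in the gas phase is 21.9 kcal/mol at B3LYP-D3(BJ)/def2-SVP, 22.8 kcal/mol at B3LYP/def2-SVP and 29.9 kcal/mol at ωB97M-V/def2-TZVP.

The remaining question concerns the two minima, the ring and the open chain. For this pair the calculation arrives at a reaction energy of -12.1 kcal/mol in electronic energy between the minima at the two ends of the path at B3LYP-D3(BJ)/def2-SVP in the gas phase. The same pair of structures next carries a reaction energy of -13.5 kcal/mol in electronic energy between the minima at the two ends of the path at B3LYP/def2-SVP//B3LYP-D3(BJ)/def2-SVP in the gas phase. The third entry for this pair is a reaction energy of -5.9 kcal/mol in electronic energy between the minima at the two ends of the path at ωB97M-V/def2-TZVP//B3LYP-D3(BJ)/def2-SVP in the gas phase.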